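Which bonds have to be made and broken in `CC(=O)O[C@@:3](C)([CH2:5][CH:2]=[CH2:6])[CH:1]=[CH2:7]>>CC(=O)O/[C:3](C)=[CH:1]\[CH2:7][CH2:6][CH:2]=[CH2:5]`, and what barrier does this step carry? As drawn, from left to right, this step is a Cope rearrangement. C6-C7 has to be made and C5-C3 has to be broken.

The reactant is the acetate ester of a tertiary alcohol. C3 is the atom that carries the ester oxygen, and it also bears a methyl group, a vinyl group and an allyl group, which makes it a stereocentre as drawn. The vinyl group consists of C1 and C7, joined by a double bond, with C1 on C3 and C7 as the methylene end. The allyl group runs from C3 through the methylene C5 to C2, and C2 holds the double bond to the methylene end C6. The reacting chain therefore reads C7, C1, C3, C5, C2, C6: six carbons, with a double bond at each end and the C5-C3 bond in the middle. C6 and C7, the two ends of this chain, each carry two hydrogens and no substituent. No bond of the ester group or of the methyl group is among those that change. At the saddle point the six reacting atoms form a ring in the shape of a chair.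

C6-C7 forms as a new single bond between the two methylene ends, and C5-C3 breaks. C3-C1 rises to a double bond and C2-C5 rises to a double bond, while C1-C7 and C6-C2 each drop to a single bond. The product is an enol ester: C3 now bears the ester oxygen, the methyl group and the double bond to C1, and as drawn the ester oxygen and C7 stand on the same side of that double bond. C5 is now the methylene end of a terminal double bond on C2.

The geometries come from B3LYP-D3(BJ)/def2-SVP; the barriers, electronic energies in the gas phase, count from the reactant at its lowest located minimum. The barrier of this step: 37.2 kcal/mol at M06-2X/def2-TZVP; 39.5 kcal/mol at ωB97M-V/def2-TZVP; the move, +2.3 kcal/mol. In its class, 506 steps computed alike, the same change comes to +2.2 kcal/mol in the median and to between +1.8 kcal/mol and +2.8 kcal/mol in eight of ten: this step lies inside that span. The barrier at M06-2X/def2-TZVP with the class's median added came within 0.6 kcal/mol of the barrier at ωB97M-V/def2-TZVP in eight of ten or more of these steps: allow for as much on a next step of the class. For this step too the sum came within the allowance: 39.4 kcal/mol, 0.1 kcal/mol from its barrier at ωB97M-V/def2-TZVP.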